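What could a forecaster see here, and what had it no way of seeing? The drawing was there, along with the list of bonds that change, and no number of any kind came with them. The reaction as drawn is `C[C:6](=O)[CH2:7]/[C:3](C)=[N:2]/O>>C[C:6](=O)[N:2](O)[C:3](C)=[CH2:7]`. On the left, C6 is the carbonyl carbon of an acetyl group and is bonded to the methylene carbon C7. C7 is bonded to C3, which carries a methyl group and a double bond to N2, and N2 carries a hydroxyl group. On the right, the acetyl group stands on N2, which keeps its hydroxyl group, and C3 carries a methylene end.

C6-N2 forms and C7-C6 breaks. C7-C3 rises to a double bond and C3-N2 drops to a single bond. The acetyl group moves from C7 to N2 across the chain C7, C3, N2, and the reacting atoms of the transition state form a ring of four atoms. The drawing leaves three things open: the height of the barrier, the lengths of the two changing bonds at the transition state, and where on the path that state lies.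

The forecaster pictured the nitrogen adding to C6 while C7-C6 stretched. It judged the step to be an addition of nitrogen to the carbonyl coupled with expulsion of C7. The forecaster reasoned that the migrating carbon would have to be partly bonded to both ends at once in the ring. It thought this would cost energy, and it put a figure on the barrier from that. The forecaster judged that the product would be close to the reactant in stability. It concluded that bond making and bond breaking would be roughly balanced, with the transition state central on the path. It expected both C6-N2 and C7-C6 to be stretched beyond single-bond length, and it named a value for each.

Each of these claims can be tested, and the height comes first. How high is the barrier? The terms have to be fixed before a figure can mean anything: what follows is electronic energy at ωB97M-V/def2-TZVP on geometries from B3LYP-D3(BJ)/def2-SVP in the gas phase wherever nothing else is named, with each barrier counted from the minimum at the reactant end of the path. With the saddle point and the minima on both sides kept as optimised at B3LYP-D3(BJ)/def2-SVP, the barrier in electronic energy above the minimum at the reactant end of the path in the gas phase comes to 60.6 kcal/mol at B3LYP-D3(BJ)/def2-SVP, 61.5 kcal/mol at M06-2X/def2-TZVP and 62.6 kcal/mol at ωB97M-V/def2-TZVP. The blind forecast of 40.0 kcal/mol for the barrier in electronic energy above the minimum at the reactant end of the path at ωB97M-V/def2-TZVP//B3LYP-D3(BJ)/def2-SVP in the gas phase came out 22.6 kcal/mol too low.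

What separates the two ends of the path? The calculation has a reaction energy of 4.4 kcal/mol in electronic energy between the minima at the two ends of the path at ωB97M-V/def2-TZVP//B3LYP-D3(BJ)/def2-SVP in the gas phase. At this level the product lies further above the reactant than the forecaster's guess of similar stability suggested.

Then the geometry, one bond at a time. What does the bond that forms look like? The path ends with a C6-N2 distance of 1.37 Å at the product end of the path, and the optimised structure of the transition state has a C6-N2 distance of 1.92 Å at the transition state. The forecast of 1.90 Å for C6-N2 came out 0.02 Å too short, which counts as a hit.

The bond that is lost is the second test. The reactant end of the path carries a C7-C6 distance of 1.53 Å at the reactant end of the path, and the transition state carries a C7-C6 distance of 2.12 Å at the transition state. The forecast of 2.00 Å for C7-C6 came out 0.12 Å too short, which counts as a hit.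

Where on the path does the transition state lie? A second measure comes in here: by bond order is meant the Wiberg bond order in the IAO basis, by charge the IAO charge, at B3LYP-D3(BJ)/def2-SVP. The two bonds of the exchange show a bond order of 0.39 for C6-N2 at the transition state and a bond order of 0.36 for C7-C6. The two bonds of the chain show a bond order of 1.29 for C7-C3 and a bond order of 1.28 for C3-N2.

And what happens on the atoms? The migrating carbon has a charge of 0.39 e on C6 at the reactant end of the path and then a charge of 0.43 e on C6 at the transition state. The carbon left behind has a charge of -0.30 e on C7 at the reactant end of the path and then a charge of -0.41 e on C7 at the transition state. The nitrogen has a charge of -0.14 e on N2 at the reactant end of the path and then a charge of -0.21 e on N2 at the transition state.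

How far has each bond travelled? C6-N2 has covered 32% of the way to its product bond order, and C7-C6 has covered 64% of the way to its product bond order. At the transition state, C6-N2 is less advanced than C7-C6. By this measure bond breaking runs ahead of bond making, whereas the forecaster had expected a rough balance. The two forming and breaking bonds have made 48% of their change in bond order on average at the transition state. The blind forecast that the transition state would be central holds: the transition state is central.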